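Both reactions bring the same partner, `NNN`, to a carbonyl compound that carries an ethyl group. In `C[CH2:6][CH:1]=O` the carbonyl carbon C1 bears a hydrogen; in `C[CH2:6][C:1](=O)O` it bears a hydroxy group. The change sits directly on a reacting atom. Written out for the hydrogen member, the step is `C[CH2:6][CH:1]=O.N[NH:8]N>>C[CH3:6].N[N:8](N)[CH:1]=O`. C1-N8 forms and C6-H8 forms, while N8-H8 breaks and C6-C1 breaks. The four reacting atoms make a ring of four atoms at the transition state. The products are ethane and the acylated triazane, `NN(N)C=O` or `NN(N)C(=O)O`.

What would one guess from the drawings alone? The forecaster pictured N8 as a nucleophile attacking C1. It reasoned that the hydroxy oxygen feeds its lone pair into the carbonyl group, that this takes positive character from C1, and that it stabilises the acid as a reactant. The forecaster argued that part of this donation would have to be given up as C1 turns tetrahedral. The forecaster expected the hydrogen member to have the lower barrier, and it expected the gap between the two to be modest.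

For the energies, the level is B3LYP-D3/TZVP in the gas phase and the energies are given in electronic energy, unless something else is named; a barrier is counted from the separate reactants, each as the data set optimised it on its own. The energies are the RGD1 data set's own, at B3LYP-D3/TZVP; the set assigned each saddle point to its reaction with a trained classifier and reports no path followed from any of them at a DFT level; bond orders and charges are ours, at B3LYP-D3(BJ)/def2-SVP on the data set's geometries. On which member comes out below: the blind forecast that the hydrogen member would have the lower barrier holds: the barrier in electronic energy at B3LYP-D3/TZVP in the gas phase (above the separate reactants, each as the data set optimised it on its own) for the hydroxy member, 71.6 kcal/mol, is higher than that for the hydrogen member, 58.1 kcal/mol. As for the size of the difference, the blind forecast of 3.0 kcal/mol for the gap by which the hydrogen member would lie below the other, both barriers taken in electronic energy at B3LYP-D3/TZVP in the gas phase (above the separate reactants, each as the data set optimised it on its own), came out 10.5 kcal/mol too small. Set side by side, the barrier in electronic energy at B3LYP-D3/TZVP in the gas phase (above the separate reactants, each as the data set optimised it on its own) of the hydroxy member lies 13.5 kcal/mol above that of the hydrogen member.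

Now the two saddle points, bond by bond; by bond order is meant the Wiberg bond order in the IAO basis, by charge the IAO charge, at B3LYP-D3(BJ)/def2-SVP on the data set's geometries. The hydroxy group stands on C1. The bond to ask about next is the new one to nitrogen. In the optimised structures, C1-N8 at the transition state of the hydroxy member, 1.70 Å, is longer than that bond at the transition state of the hydrogen member, 1.62 Å. The other bond at C1 is the one to the ethyl group, and here C6-C1 at the transition state of the hydroxy member, 2.09 Å, is shorter than that bond at the transition state of the hydrogen member, 2.13 Å. The hydrogen shift involves atoms that do not carry the changed group, and the calculation finds that the two members are about the same in the C6-H8 distance, the N8-H8 distance, the charge on H8 and the charge on C6, all at the transition state.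

How far has each bond come within its own picture? For the aldehyde, C1-N8 is further along than C6-H8 at the transition state of the hydrogen member, and at the transition state of the hydrogen member, C6-C1 is further along than C6-H8. For the acid, C1-N8 is further along than C6-H8 at the transition state of the hydroxy member, and at the transition state of the hydroxy member, C6-C1 and C1-N8 are about equally far along. On the position between the two sides, the transition state is central in both members.

The charges on the two atoms of the new bond come next. At carbon, the charge on C1 at the transition state of the hydrogen member, 0.27 e, is more negative than that at the transition state of the hydroxy member, 0.55 e. At nitrogen, the charge on N8 at the transition state of the hydroxy member, -0.09 e, is more negative than that at the transition state of the hydrogen member, -0.04 e.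

The product side differs as well: the reaction energy in electronic energy at B3LYP-D3/TZVP in the gas phase (between the molecules of the two sides, each as the data set optimised it on its own) for the hydroxy member, -4.5 kcal/mol, is higher than that for the hydrogen member, -11.6 kcal/mol.

Which distance at the transition state goes with the barrier in this pair?

In this pair the lower barrier in electronic energy at B3LYP-D3/TZVP in the gas phase goes with the shorter C1-N8 distance at the transition state.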